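The question is how high the barrier of the step `COC(=O)C[C:7]1=[CH:9][C@H:5]([B:4]2OCCO2)[CH:1]=[CH:3]1>>COC(=O)C[C:7]1=[CH:3][C@@H:1]([B:4]2OCCO2)[CH:5]=[CH:9]1` is, and how that height varies with the method of calculation.

B4 is bonded to C5 and to the two oxygens of a five-membered ring. C5 also carries one hydrogen and stands next to C1 and C9 in the five-membered carbon ring. C1 carries one hydrogen and is bonded to C3. The one substituent on the carbon ring, a methylene group bearing a methyl ester, stands on C7, which is bonded to C3 and C9. As drawn, B4-C5 breaks and B4-C1 forms. C1-C3 drops to a single bond, and so does C7-C9. C5-C9 rises to a double bond, and so does C3-C7.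

The step drawn here, read from left to right, is a [1,5]-sigmatropic shift of a boryl group around a cyclopentadiene ring.

The two sides of this step are mirror images of one molecule, which a drawing without stereo marks does not show: the step is degenerate.

The forecaster pictured boron bonded partly to both C5 and C1 in the transition state. It reasoned that the two ring oxygens would donate into the empty boron orbital. It expected this to blunt the Lewis acidity behind the bridging and to slow the shift. The forecaster thought the remote ester would leave the barrier largely alone. For the two ends of the step, the forecaster reasoned that the substituent on C7 would stand on an inner diene position on both sides. It reasoned that the two isomers would share one constitution. The forecaster expected no real energy gap between them.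

For the energies, the level is ωB97M-V/def2-TZVP//B3LYP-D3(BJ)/def2-SVP in the gas phase, the energies are given in electronic energy and a barrier is counted from the reactant at its lowest located minimum, unless something else is named. The step has a barrier of 12.6 kcal/mol above the reactant at its lowest located minimum, in electronic energy at ωB97M-V/def2-TZVP//B3LYP-D3(BJ)/def2-SVP in the gas phase. As to the height of the climb, the blind forecast of 21.0 kcal/mol for the barrier in electronic energy above the reactant at its lowest located minimum at ωB97M-V/def2-TZVP//B3LYP-D3(BJ)/def2-SVP in the gas phase came out 8.4 kcal/mol too high.

How far does the number depend on the method? Level after level on the same structures (the saddle point and the minima on both sides, from B3LYP-D3(BJ)/def2-SVP), the barrier in electronic energy above the reactant at its lowest located minimum in the gas phase reads 11.8 kcal/mol at B3LYP-D3(BJ)/def2-SVP, 11.4 kcal/mol at M06-2X/def2-TZVP, 10.7 kcal/mol at PBE0-D3(BJ)/def2-TZVP, 11.4 kcal/mol at ωB97X-D/def2-SVP and 12.6 kcal/mol at ωB97M-V/def2-TZVP. Next come the shifts against the level of the geometries. Set against B3LYP-D3(BJ)/def2-SVP, M06-2X/def2-TZVP//B3LYP-D3(BJ)/def2-SVP moves the barrier, counted from the reactant at its lowest located minimum, by 0.4 kcal/mol: the two values count as about the same; both barriers are in electronic energy in the gas phase. Likewise, set against B3LYP-D3(BJ)/def2-SVP, ωB97X-D/def2-SVP//B3LYP-D3(BJ)/def2-SVP moves the barrier, counted from the reactant at its lowest located minimum, by 0.4 kcal/mol: the two values count as about the same; both barriers are in electronic energy in the gas phase. Last, set against B3LYP-D3(BJ)/def2-SVP, PBE0-D3(BJ)/def2-TZVP//B3LYP-D3(BJ)/def2-SVP lowers the barrier, counted from the reactant at its lowest located minimum, by 1.1 kcal/mol; both barriers are in electronic energy in the gas phase.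

That leaves where the step leads. The path has a reaction energy of 0.2 kcal/mol between the minima at the two ends of the path, in electronic energy at ωB97M-V/def2-TZVP//B3LYP-D3(BJ)/def2-SVP in the gas phase. The geometry's own level gives a reaction energy of 0.1 kcal/mol between the minima at the two ends of the path, in electronic energy at B3LYP-D3(BJ)/def2-SVP in the gas phase. The two sides show a reaction energy of 0.0 kcal/mol between the reactant and the product, each at its lowest located minimum, in electronic energy at ωB97M-V/def2-TZVP//B3LYP-D3(BJ)/def2-SVP in the gas phase. The blind forecast of 0.0 kcal/mol for the reaction energy in electronic energy between the reactant and the product, each at its lowest located minimum at ωB97M-V/def2-TZVP//B3LYP-D3(BJ)/def2-SVP in the gas phase came out exactly right, which counts as a hit.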